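Notes for later, reading from the reactant end of the path. The step as drawn is `C[N:1](C)Cc1ccco1.C=C[CH2:8][F:2]>>C=C[CH2:8][N+:1](C)(C)Cc1ccco1.[F-:2]`. The step drawn here, read from left to right, is a Menshutkin reaction (an amine with an alkyl halide).

Start with the left side, where there are two separate neutral molecules. In the amine, N1 carries three carbon groups: two methyl groups and a methylene that links it to a furan ring. That ring has five members, one of them an oxygen. N1 has no hydrogen on it and no formal charge. The other molecule is a chain of three carbons. C8 is a methylene carbon with F2 on one side and a vinyl group on the other, and the chain ends in a terminal methylene of the double bond. At this end of the path, N1 and C8 belong to different molecules and C8 still holds F2.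

Now compare the right side. Two bonds change: N1-C8 forms and C8-F2 breaks. N1 now carries four carbon groups and a formal positive charge, and F2 stands alone as fluoride with a formal negative charge. So a neutral pair on the left becomes a pair of ions on the right. The furan ring, the two methyl groups and the vinyl group are drawn the same on both sides, and the labels stay on N1, C8 and F2.

Conventions for these notes: energies are given in electronic energy at B3LYP-D3(BJ)/ma-def2-SVP (with p functions on hydrogen) in a conductor-like polarizable continuum model of acetonitrile, unless something else is named, and a barrier is counted from the complex of the two partners; the geometries were optimised in that medium too. For the bonds, by bond order is meant the Wiberg bond order in the IAO basis, by charge the IAO charge.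

Look at where N1, C8 and F2 stand in the calculation: 2% into the stretch of the path in which the bonds change, the electronic energy at B3LYP-D3(BJ)/ma-def2-SVP (with p functions on hydrogen) in a conductor-like polarizable continuum model of acetonitrile stands at 4.3 kcal/mol above the complex of the two partners; N1-C8 is 2.57 Å long (bond order 0.05), C8-F2 is 1.48 Å long (0.76).

Where does the transition state lie? The transition state lies at 47% of the stretch of the path in which the bonds change. How much of the change in the two bonds is done there? The two forming and breaking bonds have made 50% of their change in bond order at the transition state, on average: by that measure (under 40% early, over 60% late) it is central; where it lies on the way, in per cent of the stretch, is another measure. How high is the barrier? The calculation gives a barrier in electronic energy above the complex of the two partners at B3LYP-D3(BJ)/ma-def2-SVP (with p functions on hydrogen) in a conductor-like polarizable continuum model of acetonitrile that comes to 16.9 kcal/mol. Right beside it stands a barrier in electronic energy above the complex of the two partners at ωB97M-V/def2-TZVP//B3LYP-D3(BJ)/ma-def2-SVP (with p functions on hydrogen) in a conductor-like polarizable continuum model of acetonitrile that comes to 25.2 kcal/mol.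

Back to C8, with N1 on one side and F2 on the other: 76% into the stretch of the path in which the bonds change, the electronic energy at B3LYP-D3(BJ)/ma-def2-SVP (with p functions on hydrogen) in a conductor-like polarizable continuum model of acetonitrile stands at 11.3 kcal/mol above the complex of the two partners; N1-C8 is 1.88 Å long (bond order 0.63), C8-F2 is 2.24 Å long (0.11). The point at 76% of that stretch is not the path's end: its energy stands 20.5 kcal/mol above the minimum at the product end of the path. The step as a whole carries a reaction energy in electronic energy between the minima at the two ends of the path at B3LYP-D3(BJ)/ma-def2-SVP (with p functions on hydrogen) in a conductor-like polarizable continuum model of acetonitrile that comes to -9.2 kcal/mol.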